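Student: How high is the barrier for moving a methyl group from one nitrogen of `C[NH:5][CH2:6][NH:7][CH3:8]` to the other, and what does the transition state look like?

Tutor: Let us begin where a forecaster began who saw only the drawn structures and no number. The forecaster thought of a methyl transfer inside a diamine whose two nitrogens share one carbon. It reasoned that the lone pair on N5 would capture the migrating methyl carbon, and, mistakenly, that the electrons of the bond being given up at C6 would go into the new double bond toward N7; those electrons would have to stay on N5, with the new π pair coming from the N7 side. The forecaster pictured the methyl carbon passing sideways between the two nitrogens. Such a transfer of a saturated carbon should be costly in the forecaster's view, since the migrating carbon would be only weakly bonded to both nitrogens. The forecaster argued that the small ring would give poor overlap between the lone pair on N5 and the bond being broken. It reasoned that the products would offer no thermodynamic pull. The barrier was therefore expected to be high. The forecaster assumed that bond making and bond breaking would both be partly advanced at the top, so the breaking bond at C6 should be clearly stretched and the new bond to the methyl carbon should be somewhat longer still. From the same reasoning the forecaster concluded that the transition state would be central.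

Now to the drawn structures themselves, written with labels as `C[NH:5][CH2:6][NH:7][CH3:8]>>[NH:7]=[CH2:6].C[NH:5][CH3:8]`. C6 is bonded to both N5 and N7, and the methyl carbon C8 sits on N7. To reach `[CH2:6]=[NH:7]` and `C[NH:5][CH3:8]`, C8-N5 forms, C8-N7 breaks and C6-N5 breaks, while C6-N7 rises to a double bond. The reacting atoms N5, C6, N7 and C8 form a ring of four atoms at the transition state.

What does the optimised saddle point look like? Take the new bond to the methyl group, which has C8-N5 measuring 2.01 Å at the transition state. On this distance, the forecast of 2.15 Å for C8-N5 is 0.14 Å longer than the calculated value and counts as a hit. The bond that the methyl carbon gives up is next, and C8-N5 at the transition state, 2.01 Å, is shorter than C8-N7, 2.29 Å. Then comes the bond between the central carbon and N5: it starts with C6-N5 measuring 1.46 Å at the reactant end of the path, and the saddle point has C6-N5 measuring 1.50 Å at the transition state. The forecast of 2.05 Å for C6-N5 is 0.55 Å longer than the calculated value.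

How far has each bond come? A word on terms: by bond order is meant the Wiberg bond order in the IAO basis, by charge the IAO charge, at B3LYP-D3(BJ)/def2-SVP. For the bonds at the methyl carbon, C8-N5 stands at 47% of its change in bond order at the transition state, and C8-N7 stands at 57% of its change in bond order. For the bond at the central carbon, C6-N5 stands at 12% of its change in bond order. As for the motion across the saddle point, the structure has a single imaginary frequency of 600i cm-1, and of the stretching of the three forming and breaking bonds in the imaginary mode, C8-N5 makes up 61%. Over the set of bonds, the three forming and breaking bonds have made 38% of their change in bond order on average at the transition state. Where the saddle point lies on the path is thereby addressed: the blind forecast that the transition state would be central does not hold: the transition state is early.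

Your question about the height remains. A convention is needed for that: energies are given in electronic energy at ωB97M-V/def2-TZVP//B3LYP-D3(BJ)/def2-SVP in the gas phase, unless something else is named, and a barrier is counted from the minimum at the reactant end of the path. The products lie at a reaction energy of 15.7 kcal/mol in electronic energy between the minima at the two ends of the path at ωB97M-V/def2-TZVP//B3LYP-D3(BJ)/def2-SVP in the gas phase. The climb from the diamine to the four-atom ring comes out as a barrier of 90.0 kcal/mol in electronic energy above the minimum at the reactant end of the path at ωB97M-V/def2-TZVP//B3LYP-D3(BJ)/def2-SVP in the gas phase. Regarding that height, the blind forecast of 62.0 kcal/mol for the barrier in electronic energy above the minimum at the reactant end of the path at ωB97M-V/def2-TZVP//B3LYP-D3(BJ)/def2-SVP in the gas phase lies 28.0 kcal/mol under the calculated value.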